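`COC(=O)[C:2]1=[C:7](c2ccccc2F)[N:5](C)[C:4](=[O:9])[C:3]1=[O:10]>>COC(=O)[C:2](/[C:7](c1ccccc1F)=[N:5]/C)=[C:3]=[O:10].[C-:4]#[O+:9]`

`COC(=O)[C:2]1=[C:7](Oc2ccccc2)[N:5](C)[C:4](=[O:9])[C:3]1=[O:10]>>COC(=O)[C:2](/[C:7](Oc1ccccc1)=[N:5]/C)=[C:3]=[O:10].[C-:4]#[O+:9]`

The pair shown is made of two reactions of a single class: from left to right as drawn, a loss of carbon monoxide from a pyrrole-2,3-dione to an imidoylketene each time.

One group separates the two structures: the 2-fluorophenyl member has a 2-fluorophenyl ring on C7, and the phenoxy member has a phenoxy group, bonded to C7 through its oxygen. The left-hand side of each reaction is one molecule, built on a five-membered ring of C2, C3, C4, N5 and C7. C3 carries O10, C4 carries O9, N5 has a methyl group and C2 has a methyl ester. The right-hand side is two molecules: carbon monoxide, made of C4 and O9, and an open chain in which C2 bears the ketene carbon C3 and also C7, the imine carbon.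

The bond changes read alike for both members. Two ring bonds are gone, N5-C4 and C4-C3, so the ring is open. No pair of atoms is joined on the right that was unconnected on the left; the new bonds on the right are extra bonds between neighbours. N5-C7 rises to a double bond, and so does C3-C2. C4-O9, double on the left, is a triple bond on the right. C2-C7 drops to a single bond.

The changed group stays on C7 on both sides, so it sits on an atom whose bonds change, as C7 is one end of both N5-C7 and C2-C7. N5, one end of the broken N5-C4, is a neighbour of C7, and C4-C3 is further off.

Reaction energies are ranked with their signs, the more negative being the lower, and not ranked at 1.0 kcal/mol or less apart; the four reaction energies are electronic energies, computed for the gas phase; right-hand side less left-hand side, taken between the separate, relaxed molecules of the two sides: that is either member's reaction energy; the structures of reactants and products were optimised once, at B3LYP-D3(BJ)/def2-SVP, and both levels use them.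

For the reaction energy at M06-2X/def2-TZVP the calculation returns 28.4 kcal/mol for the 2-fluorophenyl member and 26.3 kcal/mol for the phenoxy member; the two differ by 2.1 kcal/mol, with the phenoxy member the lower.

Taken at ωB97M-V/def2-TZVP, the reaction energy is 28.4 kcal/mol in the 2-fluorophenyl member's case and 26.6 kcal/mol in the phenoxy member's: the phenoxy member is lower in reaction energy by 1.8 kcal/mol.

The difference, the phenoxy member's reaction energy less the 2-fluorophenyl member's, is itself a reaction energy: that of a formal exchange, the phenoxy member's reaction run forwards and the 2-fluorophenyl member's run backwards.

Putting ωB97M-V/def2-TZVP in place of M06-2X/def2-TZVP shifts the 2-fluorophenyl member's reaction energy by 0.0 kcal/mol and the phenoxy member's by +0.3 kcal/mol; the difference between the two changes by 0.3 kcal/mol, from -2.1 kcal/mol to -1.8 kcal/mol.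

For this class the count runs over 202 pairs, which draw on 139 reactions: a reaction energy shifts by 0.3 kcal/mol in the median, a difference by 0.3 kcal/mol (sizes only); eight in ten differences change by 0.7 kcal/mol at most; a lower member can be named at M06-2X/def2-TZVP in 144 pairs: at ωB97M-V/def2-TZVP the same member is lower in 136, the other in none, and the call is too close in 8; this pair is part of that count.

For a pair of the class that was not counted, the difference at M06-2X/def2-TZVP serves as the estimate at ωB97M-V/def2-TZVP, to within 0.7 kcal/mol eight times out of ten; the ranking is kept in 136 of 144 ranked pairs; single reaction energies are shifted no more than differences in this class: 0.3 kcal/mol against 0.3 kcal/mol in the median; whether either level is right in itself, these counts do not say.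

This pair: a change of 0.3 kcal/mol in the difference, within the 0.7 kcal/mol that covers eight pairs in ten; the phenoxy member stays the lower member, at M06-2X/def2-TZVP and at ωB97M-V/def2-TZVP.

How often such an estimate holds was counted on some computed cases of the class; for further cases it may hold less often.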